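`O=[C:5]1[CH2:2][C@:7](c2ccccc2Cl)(C(F)(F)F)[O:4]1`

C7 carries a trifluoromethyl group and an ortho-chlorophenyl ring, C5 a carbonyl oxygen outside the ring, and C2 two hydrogens: `O=[C:5]1[CH2:2][C@:7](c2ccccc2Cl)(C(F)(F)F)[O:4]1>>O=[C:5]=[O:4].FC(F)(F)[C:7](c1ccccc1Cl)=[CH2:2]`. As drawn, from left to right, this step is a loss of carbon dioxide from a beta-lactone ([2+2] cycloreversion to an alkene). The left side is one molecule, `O=[C:5]1[CH2:2][C@:7](c2ccccc2Cl)(C(F)(F)F)[O:4]1`, and its ring has four members. C2 is the methylene link between C5 and C7, and O4 is the ring oxygen between C7 and C5, with C5 as the carbon of a cyclic ester. C7 has four different partners: the trifluoromethyl carbon, the aryl ring, C2 and O4. The drawing marks it as a stereocentre of one defined hand, whereas the alkene on the right carries no such mark. The chlorine stands on the aryl ring carbon next to the one bonded to C7.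

The right side is two separate molecules. One is carbon dioxide, `O=[C:5]=[O:4]`, built from C5, O4 and the carbonyl oxygen. The other is the alkene `[CH2:2]=[C:7](c1ccccc1Cl)C(F)(F)F`, with C2 as its methylene end and C7 as the end that bears both substituents. Two bonds break, C2-C5 and C7-O4, and they are opposite sides of the ring. C2-C7 rises to a double bond, and this is the double bond of the alkene. O4-C5 rises to a double bond, and C5 stands with double bonds to both its oxygens.

By reaction energy is meant the difference between the separate, relaxed molecules of the two sides; electronic energies in the gas phase are used throughout; both levels are run on one set of geometries, from B3LYP-D3(BJ)/def2-SVP. This step's reaction energy is -10.0 kcal/mol at M06-2X/def2-TZVP and -8.5 kcal/mol at ωB97M-V/def2-TZVP, a shift of +1.5 kcal/mol. Among the 172 steps counted for this class, the shift has its median at +1.9 kcal/mol; +1.2 kcal/mol to +2.3 kcal/mol holds eight of ten; this step is among those counted and lies inside that span. For a further step in this class, the class's rule gives that step's reaction energy at ωB97M-V/def2-TZVP as the one at M06-2X/def2-TZVP plus 1.9 kcal/mol, give or take 0.7 kcal/mol, that span's farthest reach from its median; what the margin covers is the shift's spread among the counted steps, not the error of either level. On this step: -10.0 kcal/mol plus 1.9 kcal/mol gives -8.1 kcal/mol, where ωB97M-V/def2-TZVP gives -8.5 kcal/mol; the difference, 0.4 kcal/mol, is inside the margin.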